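What barrier, what lengths for the two forming bonds and what position along the path belong to the step `CC(=O)[N-:5][N+:8](C)=[CH2:1].CC(=O)O[CH:9]=[CH2:4]>>CC(=O)O[C@@H:9]1[CH2:1][N:8](C)[N:5](C(C)=O)[CH2:4]1`?

On first sight of the structures the forecaster thought that the cationic center should sit on the methylated nitrogen N8 and the anionic center on the acylated nitrogen N5. The step drawn here, read from left to right, is a 1,3-dipolar cycloaddition of an azomethine imine to an alkene. Partner A is `[CH2:1]=[N+:8](C)[N-:5]C(C)=O`, which bears C1, N5 and N8, and partner B is `[CH2:4]=[CH:9]OC(C)=O`, which bears C4 and C9.

In the drawn dipole, N8 carries a methyl group and is bonded to N5 and to the methylene carbon C1, and N5 carries the acetyl group. In the alkene, C9 carries the acetoxy group and C4 is the terminal methylene carbon. The bonds C1-C9 and N5-C4 form. C1-N8 drops to a single bond, and C9-C4 drops to a single bond. The drawn product holds a five-membered ring. The acetyl group stays on N5, the methyl group stays on N8 and the acetoxy group stays on C9. The transition state in question has the exo shape.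

The forecaster judged that this pairing would put the nucleophilic N5 on the electron-rich terminus C4. That electrostatic match was expected to be a poor one. The acetyl group on N5 was expected to delocalise the lone pair of that nitrogen and to push the barrier upward. The forecaster reasoned that a free energy counted from separated molecules would carry an entropic cost on top of the electronic barrier. The forecaster expected C1-C9 to be the more advanced of the two forming bonds since the oxygen on C9 could stabilise developing charge there. N5-C4 should lag and should be the longer of the two at the transition state. The forecaster expected a transition state lying early on the path.

For the energies, barriers are counted from the separated molecules; unless something else is named they are given in free energy (harmonic, 1 atm), in the gas phase, at PBE0-D3(BJ)/def2-TZVP//B3LYP-D3(BJ)/def2-SVP. Between the two ends of the step the calculation places a reaction energy in free energy (harmonic, 1 atm) between the separate, relaxed molecules of the two sides at PBE0-D3(BJ)/def2-TZVP//B3LYP-D3(BJ)/def2-SVP in the gas phase that comes to -31.8 kcal/mol. Across the frontier orbitals of the two molecules, the gap from the HOMO of partner A to the LUMO of partner B at B3LYP-D3(BJ)/def2-SVP, 5.5 eV, is larger than the gap from the HOMO of partner B to the LUMO of partner A at B3LYP-D3(BJ)/def2-SVP, 5.2 eV. The 14.4 kcal/mol of electronic energy to distort partner A, the 7.7 kcal/mol of electronic energy to distort partner B and the electronic interaction energy of -15.0 kcal/mol between them add up to the barrier of 7.1 kcal/mol in electronic energy above the separated molecules at B3LYP-D3(BJ)/def2-SVP in the gas phase. The climb in free energy comes out as a 23.9 kcal/mol barrier in free energy (harmonic, 1 atm) above the separated molecules at PBE0-D3(BJ)/def2-TZVP//B3LYP-D3(BJ)/def2-SVP in the gas phase. The blind forecast of 28.0 kcal/mol for the barrier in free energy (harmonic, 1 atm) above the separated molecules at PBE0-D3(BJ)/def2-TZVP//B3LYP-D3(BJ)/def2-SVP in the gas phase lies 4.1 kcal/mol over the calculated value.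

Along the reaction coordinate, the path has a single stage, and the saddle point has a single imaginary frequency of 364i cm-1. Of the stretching of the two forming bonds in the imaginary mode, C1-C9 makes up 71%, and of the stretching of the two forming bonds in the imaginary mode, N5-C4 makes up 29%.

The optimised structure has a C1-C9 distance of 2.23 Å at the transition state. The forecast of 2.20 Å for C1-C9 is 0.03 Å shorter than the calculated value and counts as a hit. The other forming bond shows an N5-C4 distance of 2.22 Å. The forecast of 2.42 Å for N5-C4 is 0.20 Å longer than the calculated value. The path ends with a C1-C9 distance of 1.54 Å at the product end of the path and an N5-C4 distance of 1.46 Å.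

Turning to the electronic structure of the saddle point, the charges are IAO charges and the bond orders are of Wiberg's kind, in the IAO basis, at B3LYP-D3(BJ)/def2-SVP. Between the two molecules, partner A has given up 0.03 e of charge at the transition state, and partner B has taken up 0.03 e of charge at the transition state. For the forming bonds, the bond order of C1-C9 at the transition state, 0.34, and that of N5-C4, 0.31, are about the same. The dipole and the alkene keep a C1-N8 bond order of 1.40 at the transition state and a C9-C4 bond order of 1.54. The two forming bonds give a synchronicity of 0.95 at the transition state. C1-C9 has made 35% of its change in bond order at the transition state, and N5-C4 has made 32% of its change in bond order. On average the two forming bonds stand at 33% of their change in bond order. The blind forecast that the transition state would be early holds: the transition state is early.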